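Notes to self on the fragmentation of `C=CC(=O)C(C)(C)N`, with labels `C=C[C:7](=O)[C:2](C)(N)[CH3:4]`.

Start from what is drawn. C7 is the carbonyl carbon; it carries the oxygen, a vinyl group and C2. C2 is a quaternary carbon with four neighbours: C7, the amino group, an unlabelled methyl group and the methyl carbon C4. H4 is one of the hydrogens on C4. The products are `C=C(C)N` and `C=CC=O`, so the molecule splits into two fragments.

Reading the whole step, `C=C[C:7](=O)[C:2](C)(N)[CH3:4]>>C[C:2](N)=[CH2:4].C=C[CH:7]=O`, the bookkeeping is this. C2-C7 breaks, which separates the acyl part from the amine-bearing part. C4-H4 breaks and C7-H4 forms, so the hydrogen leaves the methyl carbon and ends up as the aldehyde hydrogen on C7. C2-C4 rises to a double bond, giving the enamine fragment with a methylene end. At the saddle point the reacting atoms C2, C4, H4 and C7 form a ring of four atoms.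

The saddle point and the minima on both sides were optimised at B3LYP-D3(BJ)/def2-SVP in the gas phase; every other level below is a single point on those structures. Convention for the energies: unless something else is named, an energy here is an electronic energy at B3LYP-D3(BJ)/def2-SVP in the gas phase, and a barrier is counted from the minimum at the reactant end of the path.

Questions to keep open. How high is the barrier of this hydrogen shift with cleavage at the geometry's own level? What is the reaction energy there? How does each number differ once the level is changed?

For the geometry's own level, the calculation finds a barrier in electronic energy above the minimum at the reactant end of the path at B3LYP-D3(BJ)/def2-SVP in the gas phase that comes to 77.7 kcal/mol. The two ends of the path are separated by a 15.0 kcal/mol reaction energy in electronic energy between the minima at the two ends of the path at B3LYP-D3(BJ)/def2-SVP in the gas phase.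

Next, the same level stripped of its dispersion term. Here the step has a barrier in electronic energy above the minimum at the reactant end of the path at B3LYP/def2-SVP//B3LYP-D3(BJ)/def2-SVP in the gas phase that comes to 77.4 kcal/mol. On the effect of that term, at B3LYP-D3(BJ)/def2-SVP, in electronic energy, the D3(BJ) dispersion term moves the barrier, counted from the minimum at the reactant end of the path, by 0.3 kcal/mol, which counts as about the same. The reaction energy entry for my notes is a 13.2 kcal/mol reaction energy in electronic energy between the minima at the two ends of the path at B3LYP/def2-SVP//B3LYP-D3(BJ)/def2-SVP in the gas phase.

Now the two levels with the triple-zeta basis, one by one. The single points yield a barrier in electronic energy above the minimum at the reactant end of the path at M06-2X/def2-TZVP//B3LYP-D3(BJ)/def2-SVP in the gas phase that comes to 79.3 kcal/mol. Against the geometry's own level, going from B3LYP-D3(BJ)/def2-SVP to M06-2X/def2-TZVP//B3LYP-D3(BJ)/def2-SVP, in electronic energy in the gas phase, raises the barrier, counted from the minimum at the reactant end of the path, by 1.6 kcal/mol. Alongside it stands a 16.4 kcal/mol reaction energy in electronic energy between the minima at the two ends of the path at M06-2X/def2-TZVP//B3LYP-D3(BJ)/def2-SVP in the gas phase.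

Then the remaining level. The computed result is a barrier in electronic energy above the minimum at the reactant end of the path at ωB97M-V/def2-TZVP//B3LYP-D3(BJ)/def2-SVP in the gas phase that comes to 80.2 kcal/mol. The companion number is a 17.3 kcal/mol reaction energy in electronic energy between the minima at the two ends of the path at ωB97M-V/def2-TZVP//B3LYP-D3(BJ)/def2-SVP in the gas phase. As for the shift, going from B3LYP-D3(BJ)/def2-SVP to ωB97M-V/def2-TZVP//B3LYP-D3(BJ)/def2-SVP, in electronic energy in the gas phase, raises the barrier, counted from the minimum at the reactant end of the path, by 2.5 kcal/mol.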